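Start with the two alkenes as drawn. `N#CC[CH:5]=[CH2:4]` carries a cyanomethyl group on C5, and `C[CH:5]=[CH2:4]` carries a methyl group on that same carbon. Both react with the same partner, `c1ccc([C:8]#[N+:7][CH2-:6])cc1`. The reaction of the cyanomethyl member, as drawn, is `c1ccc([C:8]#[N+:7][CH2-:6])cc1.N#CC[CH:5]=[CH2:4]>>N#CC[C@@H:5]1[C:8](c2ccccc2)=[N:7][CH2:6][CH2:4]1`. Two bonds form in it, C8-C5 and C6-C4, and the methyl member forms the same two. The varied group therefore sits directly on an atom that gains a bond, while C4 at the other end of the alkene carries only hydrogens. In the cyanomethyl group, a methylene carbon stands between C5 and the cyano group.

The forecaster reasoned that the partner would act as an electron-rich dipole and would feed electrons into the empty orbital of the alkene. It reasoned that anything lowering that orbital should help. It expected a methyl group on C5 to push the other way and make the double bond slightly richer in electrons. It expected the cyano group to pull electrons through the methylene carbon, and that pull should make C5 a better acceptor for C8. The forecaster judged that this pull would stay mild with the cyano group out of conjugation. The forecaster concluded that the cyanomethyl member would have the lower barrier, and it guessed a figure for the gap.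

Unless the sentence names something else, read every energy as electronic energy at ωB97M-V/def2-TZVP on geometries from B3LYP-D3(BJ)/def2-SVP in the gas phase and every barrier as measured from the separated molecules. On the two barriers, the blind forecast that the cyanomethyl member would have the lower barrier holds: the barrier in electronic energy above the separated molecules at ωB97M-V/def2-TZVP//B3LYP-D3(BJ)/def2-SVP in the gas phase for the methyl member, 7.2 kcal/mol, is higher than that for the cyanomethyl member, 3.3 kcal/mol. The blind forecast of 1.5 kcal/mol for the gap by which the cyanomethyl member would lie below the other, both barriers taken in electronic energy above the separated molecules at ωB97M-V/def2-TZVP//B3LYP-D3(BJ)/def2-SVP in the gas phase, came out 2.4 kcal/mol too small. Taken from one member to the other, the barrier in electronic energy above the separated molecules at ωB97M-V/def2-TZVP//B3LYP-D3(BJ)/def2-SVP in the gas phase of the methyl member lies 3.9 kcal/mol above that of the cyanomethyl member.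

Now the transition states. Bond orders are Wiberg bond orders in the IAO basis, at B3LYP-D3(BJ)/def2-SVP. The varied group stands on C5. The bond to ask about next is C8-C5, read beside C6-C4. C8-C5 at the transition state of the cyanomethyl member, 2.41 Å, is shorter than C6-C4, 2.48 Å. C6-C4 at the transition state of the methyl member, 2.49 Å, is longer than C8-C5, 2.43 Å. At the transition state of the cyanomethyl member, C6-C4 and C8-C5 are about equally far along. At the transition state of the methyl member, C6-C4 and C8-C5 are about equally far along. Setting the two structures side by side, the two members are about the same in the C8-C5 distance, the C6-C4 distance, the mean share of their change in bond order that the two forming bonds have made and the synchronicity, all at the transition state. The transition state is early in both members.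

The step ends at the rings `N#CC[C@H]1CCN=C1c1ccccc1` and `C[C@H]1CCN=C1c1ccccc1`, each with five ring atoms. The reaction energy in electronic energy between the separate, relaxed molecules of the two sides at ωB97M-V/def2-TZVP//B3LYP-D3(BJ)/def2-SVP in the gas phase for the cyanomethyl member, -78.5 kcal/mol, is lower than that for the methyl member, -77.4 kcal/mol.

The barriers can also be read from the method that made the geometries. The barrier in electronic energy above the separated molecules at B3LYP-D3(BJ)/def2-SVP in the gas phase for the methyl member, 4.2 kcal/mol, is higher than that for the cyanomethyl member, 0.2 kcal/mol.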